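Begin with what sits on the reacting atoms as drawn: `c1nc(c(cc1)NC(=O)Nc1ccc(cc1)OC(F)(F)F)Oc1c2c(ccc1)C[N:3](C2)CC(C)C.[Br:5][CH2:9]c1ccc(F)cc1>>CC(C)C[N@+:3]1([CH2:9]c2ccc(F)cc2)Cc2cccc(Oc3ncccc3NC(=O)Nc3ccc(OC(F)(F)F)cc3)c2C1.[Br-:5]`. The substrate holds a five-membered ring fused to a benzene ring. N3 is the nitrogen of that ring, with an isobutyl group on it and a ring methylene group on each side. It carries no hydrogen and no charge. What about the other reactant? C9 is a methylene carbon with Br5 on one side and a benzene ring on the other, and that ring bears a fluorine opposite the carbon attached to C9.

Which bonds must change? N3-C9 forms and C9-Br5 breaks. What happens here is an SN2 attack on an alkyl halide by a tertiary amine. Now look at the products. N3 bears four carbons and a positive charge, and the bromide ion bears a negative one. Two neutral reactants therefore give two ions.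

What would you make of that from the drawing alone? The forecaster reasoned that substantial charge transfer would be needed before the energy turned over. It concluded that the saddle point should lie late. The forecaster argued that the benzylic position should ease the climb and that N3 should be a fairly good nucleophile. It expected C9-Br5 to be clearly stretched at the transition state and N3-C9 to be fairly advanced.

Take the outer pictures for reference: the computation gives C9-Br5 measuring 1.97 Å at the reactant end, and the other bond shows an N3-C9 distance of 1.53 Å at the product end. And at the saddle point, how long are the two bonds? The calculation finds lengths of 2.14 Å for N3-C9 and 2.53 Å for C9-Br5 at the saddle. As for the forming bond, the forecast of 2.12 Å for N3-C9 is 0.02 Å shorter than the calculated value. The forecast of 2.50 Å for C9-Br5 is 0.03 Å shorter than the calculated value.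

Lengths are one measure, and bond orders are another. GFN2-xTB provided the Wiberg bond orders and the charges. The two bonds show an N3-C9 bond order of 0.28 at the saddle point and a C9-Br5 bond order of 0.48. Which partner gives electrons? The substrate has given up charge at the transition state, and the fluorobenzyl bromide has taken up charge at the saddle point.

Now you can ask about the energy. Both geometries and energies were computed with the neural network potential OrbMol v2. Energies are gas-phase free energy (1 atm, 298 K, low modes after Grimme), measured from the two partners' complex, except where stated. How high is the climb? This step has a barrier that comes to 23.5 kcal/mol. The blind guess of 20.0 kcal/mol for the barrier lies 3.5 kcal/mol under the calculated value. The path was traced from a single initial conformer. The potential was fitted to ωB97M-V with def2-TZVPD.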